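`C[C:6](=[O:7])[N:3](C)[SiH2:8]c1c(F)c(F)c(F)c(F)c1F`

What sits on the atoms that react? Nitrogen N3 carries a methyl group and a silyl group, whose silicon Si8 bears two hydrogens and a benzene ring with five fluorines. Next to N3 stands the carbonyl carbon C6, with a methyl group of its own and the oxygen O7. The step as drawn runs `C[C:6](=[O:7])[N:3](C)[SiH2:8]c1c(F)c(F)c(F)c(F)c1F>>C/[C:6]([O:7][SiH2:8]c1c(F)c(F)c(F)c(F)c1F)=[N:3]\C`. On the right, Si8 is bonded to O7: Si8-O7 is the new bond, and Si8-N3 breaks. N3-C6 rises to a double bond and C6-O7 drops to a single bond. As drawn, from left to right, this step is a 1,3-shift of a silyl group from nitrogen to oxygen.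

The drawing carries no energies, so what has to be known? How high is the barrier, what is the reaction energy, and how far do these numbers differ from level to level? A careful reader asks next where the geometries come from. The saddle point and the minima on both sides were optimised at B3LYP-D3(BJ)/def2-SVP, and every other level named below is a single point on those geometries. The level is B3LYP-D3(BJ)/def2-SVP in the gas phase and the energies are given in electronic energy, unless something else is named; a barrier is counted from the reactant at its lowest located minimum.

The step has to pass a 12.3 kcal/mol barrier in electronic energy above the reactant at its lowest located minimum at B3LYP-D3(BJ)/def2-SVP in the gas phase. For the two sides the calculation finds a reaction energy in electronic energy between the separate, relaxed molecules of the two sides at B3LYP-D3(BJ)/def2-SVP in the gas phase that comes to 5.8 kcal/mol.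

What happens when only the basis set is exchanged? That single point yields an 11.2 kcal/mol barrier in electronic energy above the reactant at its lowest located minimum at B3LYP-D3(BJ)/6-31G(d)//B3LYP-D3(BJ)/def2-SVP in the gas phase. Beside it stands a reaction energy in electronic energy between the separate, relaxed molecules of the two sides at B3LYP-D3(BJ)/6-31G(d)//B3LYP-D3(BJ)/def2-SVP in the gas phase that comes to 4.5 kcal/mol. In electronic energy in the gas phase, the change from B3LYP-D3(BJ)/def2-SVP to B3LYP-D3(BJ)/6-31G(d)//B3LYP-D3(BJ)/def2-SVP lowers the barrier, counted from the reactant at its lowest located minimum, by 1.1 kcal/mol.

And if the basis set stays while the functional is exchanged? Now the step shows an 11.9 kcal/mol barrier in electronic energy above the reactant at its lowest located minimum at ωB97X-D/def2-SVP//B3LYP-D3(BJ)/def2-SVP in the gas phase. The two sides are then set apart by a reaction energy in electronic energy between the separate, relaxed molecules of the two sides at ωB97X-D/def2-SVP//B3LYP-D3(BJ)/def2-SVP in the gas phase that comes to 7.2 kcal/mol. In electronic energy in the gas phase, the change from B3LYP-D3(BJ)/def2-SVP to ωB97X-D/def2-SVP//B3LYP-D3(BJ)/def2-SVP moves the barrier, counted from the reactant at its lowest located minimum, by 0.5 kcal/mol, which counts as about the same.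

Last, what of a level that differs in both functional and basis set? This single point yields a 12.5 kcal/mol barrier in electronic energy above the reactant at its lowest located minimum at M06-2X/6-311+G(d,p)//B3LYP-D3(BJ)/def2-SVP in the gas phase. For the two sides it has a reaction energy in electronic energy between the separate, relaxed molecules of the two sides at M06-2X/6-311+G(d,p)//B3LYP-D3(BJ)/def2-SVP in the gas phase that comes to 5.4 kcal/mol. In electronic energy in the gas phase, the change from B3LYP-D3(BJ)/def2-SVP to M06-2X/6-311+G(d,p)//B3LYP-D3(BJ)/def2-SVP moves the barrier, counted from the reactant at its lowest located minimum, by 0.2 kcal/mol, which counts as about the same.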